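`O=c1o[cH:3][c:2](C(F)(F)F)[cH:8][cH:4]1.c1csc([C:9]#[CH:5])c1>>O=C1O[C@H:3]2[C:2](C(F)(F)F)=[CH:8][C@@H:4]1[C:9](c1cccs1)=[CH:5]2`

`C[c:2]1[cH:8][cH:4]c(=O)o[cH:3]1.c1csc([C:9]#[CH:5])c1>>C[C:2]1=[CH:8][C@@H:4]2C(=O)O[C@H:3]1[CH:5]=[C:9]2c1cccs1`

Taken from left to right as drawn, the one reaction is a Diels-Alder reaction of a 2-pyrone with an alkyne and so is the other.

One group separates the two: the trifluoromethyl member carries a trifluoromethyl group on C2 of the pyrone, and the methyl member carries a methyl group there. On the left-hand side of each reaction stands that substituted pyrone, a six-membered ring made up of the ring oxygen, the carbonyl carbon, C4, C8, C2 and C3. Beside it stands the alkyne, with a thiophene ring on C9 and a hydrogen on C5. On the right-hand side of each stands a single bridged lactone. Two bonds are new there, C4-C9 and C3-C5, so the two alkyne carbons span the pyrone ring and C3 and C4 are the bridgeheads. No bond breaks as drawn. C4-C8 drops to a single bond, and so does C2-C3. C8-C2 rises to a double bond. C9-C5, the triple bond of the alkyne, drops to a double bond.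

On the left-hand side the changed group sits on C2, an atom double-bonded to C3 and single-bonded to C8. C2 is next to C3, one of the atoms that takes a new bond; C4, the other ring atom that takes one, is further off, on the far side of C8. On the right-hand side the group sits on C2 of the new C8-C2 double bond, next to the bridgehead C3.

The reaction energies compared are electronic ones, for the gas phase; which member has the lower, that is the more negative, reaction energy is said only for differences above 1.0 kcal/mol; a reaction energy is, for both members, the difference between the separate, relaxed molecules of the two sides, left-hand side subtracted from right-hand side; the four numbers rest on the structures optimised at B3LYP-D3(BJ)/def2-SVP.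

For the reaction energy at M06-2X/def2-TZVP the calculation returns -35.5 kcal/mol for the trifluoromethyl member and -36.8 kcal/mol for the methyl member, so that the methyl member lies 1.3 kcal/mol lower.

At ωB97M-V/def2-TZVP the trifluoromethyl member shows a reaction energy of -40.6 kcal/mol, the methyl member one of -41.7 kcal/mol; the two differ by 1.1 kcal/mol, with the methyl member the lower.

Subtracting the trifluoromethyl member's reaction energy from the methyl member's gives the energy of a formal exchange: the methyl member's reaction forwards, the trifluoromethyl member's backwards.

As the level changes, the trifluoromethyl member's reaction energy shifts by -5.1 kcal/mol, the methyl member's by -4.9 kcal/mol: the difference goes from -1.3 kcal/mol to -1.1 kcal/mol, a change of 0.2 kcal/mol.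

For this class the count runs over 533 pairs, which draw on 315 reactions: by size, reaction energies shift by 4.8 kcal/mol in the median and differences change by 0.5 kcal/mol; eight in ten differences change by no more than 0.8 kcal/mol; a lower member is named at M06-2X/def2-TZVP in 421 pairs; at ωB97M-V/def2-TZVP that member stays lower in 389, gives way in none, and the call is too close in 32; that count includes this pair.

If a further pair from the class is to be judged, the difference at M06-2X/def2-TZVP is kept as the estimate at ωB97M-V/def2-TZVP, with 0.8 kcal/mol either way covering eight cases out of ten; of the 421 ranked pairs the ranking survives in 389; for a single reaction energy the median shift is 4.8 kcal/mol, two times the difference's 0.5 kcal/mol or more; the counts compare one setting with the other and give no verdict on either level.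

This pair: a change of 0.2 kcal/mol in the difference, within the 0.8 kcal/mol that covers eight pairs in ten; the methyl member stays the lower member, at M06-2X/def2-TZVP and at ωB97M-V/def2-TZVP.

How often such an estimate holds was counted on some computed cases of the class; for further cases it may hold less often.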